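Note to self, start from the drawing: `FC(F)(F)c1cccc([N:7]=[N+:5]=[N-:6])c1.CS(=O)(=O)[C:9]#[N:2]>>CS(=O)(=O)[c:9]1[n:7](-c2cccc(C(F)(F)F)c2)[n:5][n:6][n:2]1`. N7 is the azide nitrogen that sits directly on the aryl ring, and that ring carries a trifluoromethyl group meta to N7. N5 is the central azide nitrogen with the formal plus charge, and N6 is the terminal one with the formal minus charge. On the other partner, C9 is the nitrile carbon and bears the methylsulfonyl group, while N2 is the nitrile nitrogen and carries no substituent. Two new bonds must form: N7-C9 and N6-N2. The product, `CS(=O)(=O)[c:9]1[n:2][n:6][n:5][n:7]1-c1cccc(C(F)(F)F)c1`, has a five-membered ring of four nitrogens and one carbon. The methylsulfonyl group and the aryl ring end up on neighbouring ring atoms, C9 and N7.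

The step drawn here, read from left to right, is a 1,3-dipolar cycloaddition of an organic azide to a nitrile.

How high is the barrier of this step? And what exactly does that word refer to: which kind of energy, and counted from which zero? I want to keep these apart, since a single saddle point carries several correct numbers.

Convention for these notes: unless something else is named, an energy here is an electronic energy at ωB97M-V/def2-TZVP on geometries from B3LYP-D3(BJ)/def2-SVP in the gas phase, and a barrier is counted from the separated molecules. The bare number is a barrier of 17.5 kcal/mol in electronic energy above the separated molecules at ωB97M-V/def2-TZVP//B3LYP-D3(BJ)/def2-SVP in the gas phase.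

Now the kinds of energy, one at a time, all counted from the separated molecules. With zero-point energy included, the calculation has a barrier of 18.4 kcal/mol in electronic energy with zero-point energy above the separated molecules at ωB97M-V/def2-TZVP//B3LYP-D3(BJ)/def2-SVP in the gas phase. The enthalpy entry is a barrier of 17.9 kcal/mol in enthalpy above the separated molecules at ωB97M-V/def2-TZVP//B3LYP-D3(BJ)/def2-SVP in the gas phase. Next comes free energy, with a barrier of 31.5 kcal/mol in free energy (harmonic, 1 atm) above the separated molecules at ωB97M-V/def2-TZVP//B3LYP-D3(BJ)/def2-SVP in the gas phase. A different treatment of the low modes gives a barrier of 32.7 kcal/mol in free energy (low modes after Grimme, 1 atm) above the separated molecules at ωB97M-V/def2-TZVP//B3LYP-D3(BJ)/def2-SVP in the gas phase.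

One more choice remains. The standard state of a free energy for dissolved species is the reference concentration at which each species is taken to be present. Switching it gives a barrier of 29.6 kcal/mol in free energy (harmonic, 1 M) above the separated molecules at ωB97M-V/def2-TZVP//B3LYP-D3(BJ)/def2-SVP in the gas phase. With the low modes after Grimme, the entry is a barrier of 30.8 kcal/mol in free energy (low modes after Grimme, 1 M) above the separated molecules at ωB97M-V/def2-TZVP//B3LYP-D3(BJ)/def2-SVP in the gas phase.

Now the other zero. The two molecules also form a complex, the minimum at the reactant end of the path, and the count can begin there. From that complex, the calculation has a barrier of 22.7 kcal/mol in electronic energy above the complex of the two partners at ωB97M-V/def2-TZVP//B3LYP-D3(BJ)/def2-SVP in the gas phase. The free-energy counterpart is a barrier of 25.7 kcal/mol in free energy (harmonic, 1 atm) above the complex of the two partners at ωB97M-V/def2-TZVP//B3LYP-D3(BJ)/def2-SVP in the gas phase.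

Last question: where does the step lead? The smaller basis gives a reaction energy in electronic energy between the minima at the two ends of the path at B3LYP-D3(BJ)/def2-SVP in the gas phase that comes to -29.0 kcal/mol. The main level gives a reaction energy in electronic energy between the minima at the two ends of the path at ωB97M-V/def2-TZVP//B3LYP-D3(BJ)/def2-SVP in the gas phase that comes to -31.6 kcal/mol.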